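`COC(=O)C[C:1]#[N+:9][S-:6].CO/[CH:2]=[CH:5]/C>>COC(=O)C[C:1]1=[N:9][S:6][C@@H:5](C)[C@@H:2]1OC`

`COC(=O)C[C:1]#[N+:9][S-:6].C/[CH:5]=[CH:2]/C=O>>COC(=O)C[C:1]1=[N:9][S:6][C@@H:5](C)[C@@H:2]1C=O`

The pair shown is made of two reactions of a single class: from left to right as drawn, a 1,3-dipolar cycloaddition of a nitrile sulfide to an alkene each time.

The single change between the two structures is the group on C2: the methoxy member carries a methoxy group there, bound through its oxygen, and the formyl member a formyl group, bound through its carbon. On the left-hand side of each reaction stand two molecules. One is the same in both members: a nitrile sulfide in which C1, N9 and S6 are bonded in a row, with a triple bond C1-N9, a formal positive charge on N9 and a formal negative charge on S6; a methylene group joins C1 to a methyl ester group. The other is an alkene with a double bond C2-C5 and a methyl group on C5. On the right-hand side stands one molecule in each member, with a five-membered ring and no formal charges. The ring atoms are C1, N9, S6, C5 and C2. Two bonds are new on the right-hand side: C1-C2 forms and S6-C5 forms. C2-C5 drops to a single bond, and C1-N9 drops to a double bond. The changed group sits directly on C2, an atom whose bonds change, on the alkene on the left-hand side and on the ring on the right-hand side.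

The same structures, those optimised at B3LYP-D3(BJ)/def2-SVP, are used at both levels; neither the kind of energy nor the medium changes: each number is an electronic reaction energy in the gas phase; either member's reaction energy is a difference between the separate, relaxed molecules of the two sides: right-hand side less left-hand side; two reaction energies within 1.0 kcal/mol of each other are too close to call; otherwise the more negative one is named as the lower.

At M06-2X/def2-TZVP the methoxy member shows a reaction energy of -44.8 kcal/mol, the formyl member one of -44.0 kcal/mol; neither is named as the lower, since 0.8 kcal/mol is too close to call.

At ωB97M-V/def2-TZVP, -51.4 kcal/mol is computed as the reaction energy of the methoxy member, -50.3 kcal/mol as that of the formyl member, so that the methoxy member lies 1.1 kcal/mol lower.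

The difference, the formyl member's reaction energy less the methoxy member's, is what a formal exchange would cost or give: the formyl member's reaction forwards together with the methoxy member's backwards.

The methoxy member's reaction energy shifts by -6.6 kcal/mol between M06-2X/def2-TZVP and ωB97M-V/def2-TZVP; the formyl member's shifts by -6.3 kcal/mol; the difference was +0.8 kcal/mol and becomes +1.1 kcal/mol: a change of 0.3 kcal/mol.

From 621 reactions of this class 1,131 pairs were formed and counted: the median shift of a reaction energy is 6.0 kcal/mol in size, the median change of a difference 0.4 kcal/mol; eight in ten differences change by 0.8 kcal/mol or less; of 890 pairs with a lower member at M06-2X/def2-TZVP, that member is still the lower at ωB97M-V/def2-TZVP in 823, the other one in none, and the call is too close in 67; this pair was itself counted.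

On a further pair from this class, estimate the difference at ωB97M-V/def2-TZVP by the one at M06-2X/def2-TZVP; eight times out of ten the two lie within 0.8 kcal/mol; of the 890 ranked pairs the ranking survives in 823; the 0.4 kcal/mol of a difference compares with 6.0 kcal/mol for a reaction energy on its own: at least double; agreement between the two settings is counted; the accuracy of either level is a separate matter.

In this pair the difference changes by 0.3 kcal/mol, within the rule's 0.8 kcal/mol; and a ranking is possible at ωB97M-V/def2-TZVP (the methoxy member lower) but not at M06-2X/def2-TZVP.

How often such an estimate holds was counted on some computed cases of the class; for further cases it may hold less often.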